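In `COC(OC)[C:7](=[O:2])[N-:4][N+:3]#[C:5]c1ccccc1>>COC(OC)[c:7]1[o:2][c:5](-c2ccccc2)[n:3][n:4]1`, a phenyl ring sits on C5 and a dimethoxymethyl group sits on C7; the carbon of that group bears one hydrogen and two methoxy groups. As drawn, from left to right, this step is a ring closure of an N-acyl nitrile imine to a 1,3,4-oxadiazole. The reactant `COC(OC)[C:7](=[O:2])[N-:4][N+:3]#[C:5]c1ccccc1` carries its reacting atoms as an open chain of five: O2, C7, N4, N3 and C5. O2 is a carbonyl oxygen, double-bonded to C7 and bonded to nothing else. C7 has three neighbours: O2, N4 and the dimethoxymethyl carbon. N4 bears the formal negative charge and no hydrogen, and it is single-bonded to C7 and to N3. N3 bears the formal positive charge and is triple-bonded to C5. C5 has two neighbours, N3 and the phenyl ring. The two ends of the chain, O2 and C5, share no bond in the reactant. The step makes one new bond between these ends: C5-O2 forms, and no bond breaks. Three drawn bonds change their order in the same step: C7-O2 drops to a single bond, N4-C7 rises to a double bond, and C5-N3 drops to a double bond. The nitrogen-nitrogen bond stays in place, and neither the phenyl ring nor the dimethoxymethyl group has a bond that changes. The product `COC(OC)[c:7]1[n:4][n:3][c:5](-c2ccccc2)[o:2]1` is a five-membered ring closed by C5-O2, with O2 between C5 and C7, the two nitrogens adjacent, and no formal charges; C5 and C7 now bear their groups as substituents on that ring. On geometries from B3LYP-D3(BJ)/def2-SVP throughout: electronic energies in the gas phase, with barriers from the reactant at its lowest located minimum. Between B3LYP-D3(BJ)/def2-SVP and ωB97M-V/def2-TZVP this step's barrier moves by -1.3 kcal/mol: from 5.7 kcal/mol to 4.4 kcal/mol. Over 44 steps of the class, computed alike, that change has a median of -1.4 kcal/mol; its middle eight tenths run from -2.2 kcal/mol to -1.3 kcal/mol: this step lies at the upper edge of that span. The barrier at B3LYP-D3(BJ)/def2-SVP with the class's median added came within 0.8 kcal/mol of the barrier at ωB97M-V/def2-TZVP in eight of ten or more of these steps: allow for as much on a next step of the class. For this step too the sum came within the allowance: 4.3 kcal/mol, 0.1 kcal/mol from its barrier at ωB97M-V/def2-TZVP.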